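In `O=[C:5]1[CH:1]=[C:2](C(F)(F)F)[C@@H:6]1C1CC1>>O=[C:5]=[CH:1]/[C:2](C(F)(F)F)=[CH:6]/C1CC1` the bond that has to be broken is C5-C6, and no bond has to be made. What else must change? On the left stands a ring of four carbons, C5, C1, C2 and C6, with the carbonyl oxygen on C5, the trifluoromethyl group on C2 and the cyclopropyl group on C6. On the right that ring is open: C5-C1 rises to a double bond, C2-C6 rises to a double bond, and C1-C2 drops to a single bond. The step drawn here, read from left to right, is an electrocyclic ring opening of a cyclobutenone to a vinylketene.

Where was this saddle point found? The saddle point and the minima on both sides were optimised at B3LYP-D3(BJ)/def2-SVP in the gas phase, and each other level named below is a single point on those geometries. That leaves open what a sceptic has to ask of any barrier: at which level does it stand, and how far does the number differ at another level on the same structures? Does the dispersion term count for anything here? Which way does each further level shift the barrier, and by how much? To fix the terms, what follows is electronic energy at B3LYP-D3(BJ)/def2-SVP in the gas phase, with each barrier counted from the reactant at its lowest located minimum, wherever nothing else is named.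

The dispersion term comes up at the geometry's own level, where the question is whether it changes the barrier at all. At B3LYP-D3(BJ)/def2-SVP, in electronic energy, the D3(BJ) dispersion term moves the barrier, counted from the reactant at its lowest located minimum, by 0.1 kcal/mol: the two values count as about the same. Now a different level on those same structures: what does M06-2X/6-311+G(d,p) do to the barrier? In electronic energy in the gas phase, the change from B3LYP-D3(BJ)/def2-SVP to M06-2X/6-311+G(d,p)//B3LYP-D3(BJ)/def2-SVP raises the barrier, counted from the reactant at its lowest located minimum, by 2.9 kcal/mol. The same question goes to ωB97M-V/def2-TZVP. In electronic energy in the gas phase, the change from B3LYP-D3(BJ)/def2-SVP to ωB97M-V/def2-TZVP//B3LYP-D3(BJ)/def2-SVP raises the barrier, counted from the reactant at its lowest located minimum, by 3.8 kcal/mol.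

A shift is a difference, and it leaves the reader still asking where the barrier itself stands at each level. Level by level, one set of structures, the saddle point and the minima on both sides as optimised at B3LYP-D3(BJ)/def2-SVP, gives a barrier in electronic energy above the reactant at its lowest located minimum in the gas phase of 23.4 kcal/mol at B3LYP-D3(BJ)/def2-SVP, 23.5 kcal/mol at B3LYP/def2-SVP, 26.3 kcal/mol at M06-2X/6-311+G(d,p) and 27.2 kcal/mol at ωB97M-V/def2-TZVP.

What of the other side of the saddle point? A barrier leaves open how the open-chain product stands against the ring, and that too has to be asked at each level. The calculation finds a reaction energy that comes to -5.3 kcal/mol between the reactant and the product, each at its lowest located minimum, in electronic energy at B3LYP-D3(BJ)/def2-SVP in the gas phase. Next comes a reaction energy that comes to -5.4 kcal/mol between the reactant and the product, each at its lowest located minimum, in electronic energy at B3LYP/def2-SVP//B3LYP-D3(BJ)/def2-SVP in the gas phase. Then comes a reaction energy that comes to -4.8 kcal/mol between the reactant and the product, each at its lowest located minimum, in electronic energy at M06-2X/6-311+G(d,p)//B3LYP-D3(BJ)/def2-SVP in the gas phase. The series closes with a reaction energy that comes to -2.5 kcal/mol between the reactant and the product, each at its lowest located minimum, in electronic energy at ωB97M-V/def2-TZVP//B3LYP-D3(BJ)/def2-SVP in the gas phase.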